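Question: which bonds change in `[N-:7]=[N+:9]=[O:3].C[C:5]#[C:2]c1cccc(C#N)c1>>C[c:5]1[n:7][n:9][o:3][c:2]1-c1cccc(C#N)c1`, and what barrier does this step carry?

The alkyne `C[C:5]#[C:2]c1cccc(C#N)c1` has two distinct ends: C5 carries a methyl group, and C2 carries a benzene ring with a cyano group in the meta position. The other partner, `[N-:7]=[N+:9]=[O:3]`, is an open chain of three atoms with N9 in the middle; N7 bears the formal negative charge, N9 the formal positive charge, and O3 is the uncharged end.

As drawn, from left to right, this step is a 1,3-dipolar cycloaddition of nitrous oxide to an alkyne.

Two bonds form, each from an end of the chain to an end of the alkyne. O3-C2 is a new bond from the oxygen to the carbon that bears the benzene ring, and N7-C5 is a new bond from the terminal nitrogen to the carbon that bears the methyl group. O3-N9, double in the chain, drops to a single bond. C2-C5, triple in the alkyne, is double in the product. The formal charges on N7 and N9 are gone in the product. The product is a five-membered ring of O3, N9, N7, C5 and C2, in which N9 and N7 stand next to each other between O3 and C5.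

All barriers rest on electronic energies from B3LYP-D3(BJ)/def2-SVP; nothing was optimised in a solvent model: the gas-phase geometries are kept, and the energy in such a model is computed on them as they are; the zero of every barrier is the separated molecules. This step's barrier is 24.9 kcal/mol in the gas phase and 26.6 kcal/mol in a conductor-like polarizable continuum model of acetonitrile; the shift with the change of medium is +1.7 kcal/mol. Among the steps counted for the class, 99 in all, the shift of the barrier has +1.7 kcal/mol as its median and +1.3 kcal/mol to +2.3 kcal/mol as the span of eight in ten; this step belongs to those counted and lies within that span. When a further step of the class is taken up, the barrier in the conductor-like model of acetonitrile is estimated as the one in the gas phase plus 1.7 kcal/mol; the margin that goes with the estimate is 0.6 kcal/mol, the farthest that the span runs from its median; what the margin covers is the shift's spread among the counted steps, not a model's error. Put to this step, the rule gives 24.9 kcal/mol plus 1.7 kcal/mol, or 26.6 kcal/mol: to the tenth the barrier computed in the conductor-like model of acetonitrile; with nothing added the gap would be 1.7 kcal/mol.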